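`COC[CH2:4][CH:8]=O`

An aldehyde group and a methylene group stand side by side at the reacting end of this molecule. C8 is the carbonyl carbon, bearing the doubly bonded oxygen and the aldehyde hydrogen H8. C4 is the methylene carbon bonded to it, bearing H4 and a second hydrogen. The reaction as drawn is `COC[CH2:4][CH:8]=O>>COC[CH:4]=[C:8]=O.[H][H]`. Its class: steps of two public data sets, computed anew, in which bonds between the same elements form, break and change their order in the same pattern.

What lies beyond the reacting atoms? C4 is also bonded to a second methylene carbon, and that carbon bears the methoxy group, an ether oxygen with a methyl group on it. The reactant is an open chain with no ring and no formal charge. No bond of the methoxy end changes as drawn, and no atom there carries a label.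

How many molecules take part? The step starts from one molecule of the aldehyde, with no partner drawn, and it ends in two molecules.

Which bonds are lost? Two bonds break: C4-H4 and C8-H8. Each of the two bonded carbons gives up one hydrogen.

What is new in the products? One bond forms, H4-H8, and it makes dihydrogen, `[H][H]`. C4-C8, single as drawn in the aldehyde, rises to a double bond. The organic product is the ketene `COC[CH:4]=[C:8]=O`. Its C8 bears the oxygen and C4, with a double bond to each, and its C4 bears one hydrogen and the methoxymethyl group.

What shape do the reacting atoms take on the way? At the saddle point, C4, C8, H8 and H4 form a ring of four atoms.

The geometries come from B3LYP-D3(BJ)/def2-SVP; the barriers, electronic energies in the gas phase, count from the minimum at the reactant end of the path. This step's barrier is 81.4 kcal/mol at B3LYP/def2-SVP and 81.3 kcal/mol at B3LYP-D3(BJ)/def2-SVP: it moves by -0.1 kcal/mol. In its class, 89 steps computed alike, the same change comes to -0.6 kcal/mol in the median and to between -1.2 kcal/mol and -0.2 kcal/mol in eight of ten: this step lies over the upper end of that span. In eight of ten or more of these steps the class's median, added to the barrier at B3LYP/def2-SVP, gave the barrier at B3LYP-D3(BJ)/def2-SVP to within 0.6 kcal/mol: on a next step of the class computed alike allow for that much. For this step too the sum came within the allowance: 80.8 kcal/mol, 0.5 kcal/mol from its barrier at B3LYP-D3(BJ)/def2-SVP; that allowance is the span's longer side: a step can lie beyond the nearer end of the span and within the allowance; with nothing added the two barriers lie 0.1 kcal/mol apart; this step is itself among the 89 steps counted.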